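`Brc1ccc([S@:6]([S:4][CH3:5])=[O:7])cc1>>[CH2:5]=[S:4].Brc1ccc([S:6][OH:7])cc1`

`C1COC([S@:6]([S:4][CH3:5])=[O:7])O1>>[CH2:5]=[S:4].C1COC([S:6][OH:7])O1`

Each of the two reactions drawn here, read from left to right, is a syn elimination of a thiosulfinate over five centres, giving a thiocarbonyl compound and a sulfenic acid.

The single change: the group on S6 is a 4-bromophenyl ring in the 4-bromophenyl member and a 1,3-dioxolan-2-yl ring in the 1,3-dioxolan-2-yl member. Everything else is drawn alike. Each reactant has a methyl carbon, C5, bonded to S4; S4 is bonded to S6, and S6 carries O7 through a double bond, plus the varied group. In the 4-bromophenyl member that group is a benzene ring of six carbons, joined to S6 through the carbon opposite the bromine. In the 1,3-dioxolan-2-yl member it is a saturated ring of five atoms, three carbons and two oxygens, joined to S6 through the carbon between the two oxygens. Bond changes, the same for both: H5-O7 forms, H5-C5 breaks, S4-S6 breaks, S6-O7 drops to a single bond, and C5-S4 rises to a double bond. The group sits directly on S6, an atom at which a bond breaks, and no bond inside the group forms or breaks. Products: the thiocarbonyl compound, with C5 double-bonded to S4 and two hydrogens left on C5, and a sulfenic acid, in which S6 keeps the group and O7, now carrying the former H5.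

At 1.0 kcal/mol or less a gap counts as too close to call; each structure is optimised at B3LYP-D3(BJ)/def2-SVP, and the harmonic frequencies are computed on it at the same level; either member's barrier starts from the reactant at its lowest located minimum; the numbers compared are barriers at B3LYP-D3(BJ)/def2-SVP in the gas phase; for the free energies every molecule counts as an ideal gas at 1 atm and 298.15 K.

In electronic energy, the 4-bromophenyl member has a barrier of 18.3 kcal/mol and the 1,3-dioxolan-2-yl member one of 19.4 kcal/mol: the two lie 1.1 kcal/mol apart, and the 4-bromophenyl member has the lower barrier.

The barriers in free energy are 15.0 kcal/mol for the 4-bromophenyl member and 16.4 kcal/mol for the 1,3-dioxolan-2-yl member; the 4-bromophenyl member's is the lower by 1.4 kcal/mol.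

The change from electronic energy to free energy moves the 4-bromophenyl member's barrier by -3.3 kcal/mol and the 1,3-dioxolan-2-yl member's by -3.0 kcal/mol; the gap between the two, counted as the 1,3-dioxolan-2-yl member's barrier less the 4-bromophenyl member's, changes from +1.1 kcal/mol to +1.4 kcal/mol, by 0.3 kcal/mol.

For the 79 pairs counted in this class, which 61 reactions make up, a single barrier moves by a median of 3.1 kcal/mol, the gap of a pair by a median of 0.4 kcal/mol, signs left aside; eight of ten gaps stay within 0.7 kcal/mol; counted over the 40 pairs whose gap is called in electronic energy: the same order in free energy in 31, the other order in none, too close to call in 9; this pair is one of those counted.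

When a further pair of the class is taken up, what the gap is in electronic energy serves as the estimate in free energy, and eight of ten stay within 0.7 kcal/mol of that; a barrier by itself moves by 3.1 kcal/mol in the median, at least twice as far as a gap (0.4 kcal/mol); how true the harmonic treatment is lies outside these numbers.

This pair's own move of the gap, 0.3 kcal/mol, lies within the 0.7 kcal/mol that covers eight cases of ten; the order of the two holds, with the 4-bromophenyl member the lower in electronic energy as in free energy.

How often such an estimate holds was counted on some computed cases of the class; for further cases it may hold less often.

Oxidised sulfur needs a larger basis than def2-SVP. On the same geometries the more reliable ωB97M-V/def2-TZVP gives electronic barriers of 29.9 kcal/mol for the 4-bromophenyl member and 30.2 kcal/mol for the 1,3-dioxolan-2-yl member.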